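Bonds to make and break, by label, for `N#C/[CH:8]=[CH:9]/[CH:7]=[CH2:6].c1ccc([C:4](c2ccccc2)=[S:3])cc1>>N#C[C@@H:8]1[CH:9]=[CH:7][CH2:6][C:4](c2ccccc2)(c2ccccc2)[S:3]1`: C6-C4 and C8-S3 have to form, and no bond breaks outright. The step drawn here, read from left to right, is a hetero-Diels-Alder reaction of a diene with a thiocarbonyl compound. The diene is `N#C/[CH:8]=[CH:9]/[CH:7]=[CH2:6]`, an open chain of four carbons running C6, C7, C9, C8, with C6-C7 and C9-C8 drawn double and C7-C9 drawn single. Note that its two ends differ. C6 is a bare methylene end with two hydrogens, while C8 carries one hydrogen and the cyano group. The thiocarbonyl partner is `c1ccc([C:4](c2ccccc2)=[S:3])cc1`: S3 is double-bonded to C4 and has no other substituent, and C4 bears two phenyl rings, so there is no hydrogen on C4. C6-C4 joins the methylene end to the thiocarbonyl carbon, and C8-S3 joins the cyano-bearing end to the sulfur. In the same step, C6-C7 drops to a single bond, C9-C8 drops to a single bond, C4-S3 drops to a single bond, and C7-C9 rises to a double bond. What comes out is `N#C[C@@H:8]1[CH:9]=[CH:7][CH2:6][C:4](c2ccccc2)(c2ccccc2)[S:3]1`, a six-membered ring of five carbons and one sulfur. C4 now bears its two phenyl rings plus S3 and C6, with no hydrogen. C8 now bears the cyano group, one hydrogen, S3 and C9, and it is a stereocentre, drawn as one enantiomer. S3 now links C4 and C8 as a ring sulfide. Geometries from B3LYP-D3(BJ)/def2-SVP; on them electronic energies in the gas phase, barriers from the separated molecules. The barrier of this step: 12.2 kcal/mol at B3LYP-D3(BJ)/def2-SVP; 18.1 kcal/mol at ωB97M-V/def2-TZVP; the move, +5.9 kcal/mol. The moves of 148 steps computed alike in its class have the median +6.1 kcal/mol; eight of ten of those steps lie between +3.9 kcal/mol and +7.2 kcal/mol: this step lies inside that span. The barrier at ωB97M-V/def2-TZVP of a next step computed alike is estimated by its barrier at B3LYP-D3(BJ)/def2-SVP with the class's median added, give or take 2.2 kcal/mol: of the steps counted, eight of ten or more bear that out. With nothing added this step's barriers at B3LYP-D3(BJ)/def2-SVP and at ωB97M-V/def2-TZVP lie 5.9 kcal/mol apart; with the median added the sum reads 18.3 kcal/mol and misses by 0.2 kcal/mol: within the allowance. The 148 steps counted include this step.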